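Exam question: one four-membered ring can open to either of two alkene geometries, so how high is the barrier on each path, and what sets the two transition states apart?

Both paths leave from the same structure, `COc1ccc([C:6]2=[CH:1][C:3](=O)[C@@H:9]2Cl)cc1`. Its ring has four atoms, which run C6, C1, C3, C9 and back to C6. C6 carries the methoxyphenyl group and is double-bonded to C1, C3 carries the carbonyl oxygen, and C9 carries chlorine and one hydrogen. C9 is a stereocentre in the drawn reactant, and that reactant is one and the same on both paths.

The paths part in the product alone. One is drawn as `COc1ccc([C:6]2=[CH:1][C:3](=O)[C@@H:9]2Cl)cc1>>COc1ccc(/[C:6]([CH:1]=[C:3]=O)=[CH:9]/Cl)cc1`, which ends in the E-alkene, and the other as `COc1ccc([C:6]2=[CH:1][C:3](=O)[C@@H:9]2Cl)cc1>>COc1ccc(/[C:6]([CH:1]=[C:3]=O)=[CH:9]\Cl)cc1`, which ends in the Z-alkene.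

The bonds are the same on both paths. C3-C9 breaks, and the ring opens to a chain. C3-C1 rises to a double bond, C1-C6 drops to a single bond, and C6-C9 rises to a double bond. C3 then stands doubly bonded to both C1 and oxygen. The chlorine stays on C9 and the methoxyphenyl group stays on C6. The two products share every atom connection and differ only in the arrangement about C6-C9.

Three questions stay open. How far has C3-C9 stretched at each transition state? What charge does C3 carry there? How high is each barrier?

For the saddle points, charges are IAO charges and bond orders are Wiberg bond orders in the IAO basis, at B3LYP-D3(BJ)/def2-SVP. Following the E-alkene path to its saddle point, the optimised structure has C3-C9 at 2.17 Å at the E-alkene transition state and 0.42 e on C3. The Z-alkene path, followed the same way, brings C3-C9 at 2.12 Å at the Z-alkene transition state and 0.40 e on C3. As for the position along the path, the transition state is late in both paths.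

The structures alone give no energy, and the calculation has to supply it. The level is ωB97M-V/def2-TZVP//B3LYP-D3(BJ)/def2-SVP in the gas phase and the energies are given in electronic energy, unless something else is named; a barrier is counted from the reactant at its lowest located minimum. For the two barriers themselves, from the Z-alkene path to the E-alkene path the barrier in electronic energy above the reactant at its lowest located minimum at ωB97M-V/def2-TZVP//B3LYP-D3(BJ)/def2-SVP in the gas phase goes up by 8.1 kcal/mol, from 26.5 kcal/mol to 34.6 kcal/mol. On that comparison, the Z-alkene path is favoured over the E-alkene path, of the paths computed.

What about the far end of each path? The reaction energy in electronic energy between the reactant and the product, each at its lowest located minimum at ωB97M-V/def2-TZVP//B3LYP-D3(BJ)/def2-SVP in the gas phase on the Z-alkene path, 3.8 kcal/mol, is higher than that on the E-alkene path, 2.4 kcal/mol.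

Back at the saddle points, what differs in the structure? The bond that breaks is the place to look: C3-C9 at the E-alkene transition state, 2.17 Å, is longer than that bond at the Z-alkene transition state, 2.12 Å. And the charge at the other end of the breaking bond, on the carbon that keeps the chlorine? The charge on C9 at the Z-alkene transition state, -0.25 e, and that at the E-alkene transition state, -0.26 e, are about the same.

Finally, the two barriers stand side by side once more at the geometry's own level: the barrier in electronic energy above the reactant at its lowest located minimum at B3LYP-D3(BJ)/def2-SVP in the gas phase on the E-alkene path, 32.6 kcal/mol, is higher than that on the Z-alkene path, 23.6 kcal/mol.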